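The labels in `C1Oc2c(OC1)cc(NC(=O)/[CH:3]=[CH:8]/c1c(N3CCCCC3)nc(C(F)(F)F)cc1)cc2.[cH:4]1o[cH:9][cH:2][cH:6]1>>C1CCN(CC1)c1nc(ccc1[C@H:8]1[C@@H:4]2[CH:6]=[CH:2][C@@H:9](O2)[C@@H:3]1C(=O)Nc1cc2OCCOc2cc1)C(F)(F)F` name the bonds to account for: C8-C4 and C3-C9. Both have to form, and the drawing shows no bond breaking outright. What else has to change? In the product, C3-C8, C4-C6 and C2-C9 fall to single bonds, C6-C2 becomes a double bond, and the ring oxygen bridges C4 and C9.

The drawing shows a Diels-Alder reaction.

What sits on the reacting atoms? In the substrate, C3 bears the amide carbonyl, and the amide nitrogen carries the aryl group with its fused oxygen ring. C8 bears the pyridine ring, which has a piperidine nitrogen on the ring carbon next to the point of attachment and a trifluoromethyl group on the carbon beside the ring nitrogen. In the furan, C4 and C9 are the two carbons joined to oxygen, and each carries one hydrogen. The groups on C3 and C8 differ, and that raises a question the drawing cannot answer: are the two new bonds equally developed at the saddle point?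

Distances come first. C3-C9 at the saddle point, 2.16 Å, is longer than C8-C4, 2.05 Å. For comparison, the calculation returns C8-C4 at 1.57 Å at the path's end and C3-C9 at 1.57 Å at the end of the path.

A distance is one measure of a bond, and a sceptic wants a second one. Here, GFN2-xTB gave both the charges and the Wiberg bond orders. The saddle point has a bond order of 0.40 for C8-C4 at the transition state and a bond order of 0.35 for C3-C9.

What about the bonds inside each partner? The substrate contributes a bond order of 1.38 for C3-C8. The furan contributes a bond order of 1.29 for C4-C6, a bond order of 1.56 for C6-C2 and a bond order of 1.30 for C2-C9.

Which partner gives electrons to the other? The furan has given up electron density at the transition state, and the substrate has taken up electron density at the saddle point.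

Two questions remain, and both concern energy: how high does the barrier lie, and where does the product side lie?

The origin of structures and energies is the neural network potential OrbMol v2. The potential approximates ωB97M-V with def2-TZVPD. Energies and geometries both carry a correction from a small network taught on related steps at the potential's target DFT level.

For the energies, the measure is gas-phase electronic energy, from the isolated molecules. The step has a barrier of 20.5 kcal/mol. On the product side, the calculation arrives at a -9.8 kcal/mol reaction energy, between the isolated, relaxed molecules of the two sides. The barrier is that of a single initial conformer. The carbonyl group on the alkene lies under the diene (endo), and the other approach is not told here.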